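`CO[c:2]1o[cH:8][cH:6][cH:1]1.C1CC1[CH:4]=[O:7]`

The single change sits on C2 of the furan: a methoxy group in `COc1ccco1`, a chloro group in `Clc1ccco1`. The aldehyde partner `O=CC1CC1` stays untouched in both reactions.

The step itself reads off the structures: `CO[c:2]1o[cH:8][cH:6][cH:1]1.C1CC1[CH:4]=[O:7]>>CO[C@:2]12O[C@H:8]([CH:6]=[CH:1]1)[C@H:4](C1CC1)[O:7]2`. C8 of the furan forms a new bond to the aldehyde carbon C4, and C2 forms a new bond to the aldehyde oxygen O7. In the same step, C6-C1 rises to a double bond and C1-C2, C6-C8 and C4-O7 drop to single bonds. The varied group stands directly on an atom that gains a bond. Three questions are open. How high is the barrier with each group? How do the two new bonds stand at each transition state? Where does each step end?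

The barrier comes at the outset. Barriers are counted from the separated molecules; unless something else is named they are given in electronic energy, in the gas phase, at ωB97M-V/def2-TZVP//B3LYP-D3(BJ)/def2-SVP. For the exchange of the group on C2, the calculation finds that going from the methoxy member to the chloro member raises the barrier in electronic energy above the separated molecules at ωB97M-V/def2-TZVP//B3LYP-D3(BJ)/def2-SVP in the gas phase by 8.7 kcal/mol, from 18.2 kcal/mol to 26.9 kcal/mol.

Now the saddle points, starting at the atom that carries the group. How long is C2-O7 there? C2-O7 at the transition state of the chloro member, 2.00 Å, is shorter than that bond at the transition state of the methoxy member, 2.11 Å. And C8-C4, the other new bond? C8-C4 at the transition state of the chloro member, 1.86 Å, is longer than that bond at the transition state of the methoxy member, 1.82 Å.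

How far has each bond come? The bond orders are of Wiberg's kind, in the IAO basis, at B3LYP-D3(BJ)/def2-SVP. At the transition state of the methoxy member, C2-O7 is less advanced than C8-C4, and at the transition state of the chloro member, C8-C4 is further along than C2-O7. Over the pair of new bonds, the mean share of their change in bond order that the two forming bonds have made at the transition state of the methoxy member, 48%, and that at the transition state of the chloro member, 50%, are about the same.

How evenly do the bonds change? The synchronicity at the transition state of the chloro member, 0.75, is larger than that at the transition state of the methoxy member, 0.63. And where on the path does each saddle point stand? The transition state is central in both members.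

Where does the step end, once both new bonds stand in `CO[C@@]12C=C[C@@H](O1)[C@H](C1CC1)O2` and `Cl[C@]12C=C[C@H](O1)[C@@H](C1CC1)O2`? In the calculation, the reaction energy in electronic energy between the separate, relaxed molecules of the two sides at ωB97M-V/def2-TZVP//B3LYP-D3(BJ)/def2-SVP in the gas phase for the methoxy member, -2.7 kcal/mol, is lower than that for the chloro member, 2.5 kcal/mol.

Does the C2-O7 distance at the transition state go along with the barrier in this pair?

In this pair the lower barrier in electronic energy above the separated molecules at ωB97M-V/def2-TZVP//B3LYP-D3(BJ)/def2-SVP in the gas phase goes with the longer C2-O7 distance at the transition state.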